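Student: What changes between the two sides of `FC(F)(F)[C:7]#[N+:9][S-:8].C1C[C:5](=[O:4])CCO1>>FC(F)(F)[C:7]1=[N:9][S:8][O:4][C:5]12CCOCC2`, and what does the calculation make of those two sides?

Tutor: Two bonds have to be made, C7-C5 and S8-O4, and no atom parts from another: every bond of the left side still links its atoms on the right. As drawn, from left to right, this step is a 1,3-dipolar cycloaddition of a nitrile sulfide to a carbonyl group. This way round is one of two ways in which these two partners could add; calculation alone does not settle which way such partners take in an experiment.

On the left stand two molecules. One is a short chain: a trifluoromethyl group on C7, C7 triply bonded to N9, and N9 bonded to S8, with a formal plus charge on N9 and a formal minus charge on S8. The other is a ketone, a six-membered ring of five carbons and one oxygen; C5 is its carbonyl carbon, O4 its carbonyl oxygen, and a methylene group flanks C5 on each side.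

On the right stands one molecule. C5-O4 drops to a single bond. C7-N9 is a double bond there, and the formal charges on N9 and S8 are gone. The new bonds close a five-membered ring of C7, N9, S8, O4 and C5, and C5 is a spiro centre shared with the six-membered ring.

A reaction energy here is the product side's energy less the reactant side's, taken between the separate, relaxed molecules of the two sides; in this class two molecules become one; geometries, harmonic frequencies and energies are all computed at B3LYP-D3(BJ)/def2-SVP in the gas phase; free energies are for ideal gases at 298.15 K, each species at 1 atm. In electronic energy the reaction energy is -23.8 kcal/mol, in free energy -5.7 kcal/mol: this step's correction comes to +18.1 kcal/mol. The entropy term alone comes to +16.1 kcal/mol: the product is one molecule where two moved and turned freely, and that motion is now vibration; zero-point energy and thermal enthalpy make up the other +2.0 kcal/mol of the correction. Over all 22,021 computed steps in which two molecules become one, whatever their class, none larger than 28 non-hydrogen atoms, the middle one of the corrections is +18.1 kcal/mol; four in five stay between +16.1 kcal/mol and +19.7 kcal/mol; without a class to go by, the estimate is the electronic reaction energy plus 18.1 kcal/mol, give or take 2.0 kcal/mol. That margin comes from the classes counted, most of them cycloadditions, and does not hold for every class: many steps that join two molecules add only about 15 kcal/mol. For the 63 steps counted in this class alone the correction has a median of +17.1 kcal/mol and spans +15.7 kcal/mol to +18.1 kcal/mol in four cases of five; the step told here stands at the upper end of that range. For a further step of the class: add 17.1 kcal/mol to its electronic reaction energy to obtain the one in free energy; margin 1.4 kcal/mol, that range's farthest reach from its median; neither margin says how accurate a reaction energy is at this level: each measures the spread of the correction. On this step the rule by the count of molecules gives -5.7 kcal/mol, which is the computed value to the tenth. The class's rule, worked likewise: -23.8 kcal/mol plus 17.1 kcal/mol gives -6.7 kcal/mol, 1.0 kcal/mol from the computed -5.7 kcal/mol, inside the class's margin of 1.4 kcal/mol; on this step the rule by the count of molecules is the closer of the two. On the same geometries the more reliable ωB97M-V/def2-TZVP gives this step an electronic reaction energy of -35.6 kcal/mol.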